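`CC(=O)[N-:7][N+:1](C)=[CH2:5].O=[N+]([O-])[CH:4]=[CH2:3]`

Both reactions start from the same partner, `CC(=O)[N-:7][N+:1](C)=[CH2:5]`: a methylene end C5 double-bonded to N1, which also carries a methyl group, and N7, which carries the acetyl group. Both use a terminal alkene, with C3 as its methylene end and C4 as the carbon that bears a group. In both, C5-C4 forms and N7-C3 forms in the same step, while C5-N1 drops to a single bond and C4-C3 drops to a single bond. The product each time is a five-membered ring with two neighbouring nitrogens. The transition state is exo in both.

One thing differs: the group on C4. The nitro member uses the alkene `O=[N+]([O-])[CH:4]=[CH2:3]` and the methyl member uses `C[CH:4]=[CH2:3]`. The group sits directly on C4, an atom that gains a bond in the step, and next to C3, the other alkene atom that gains one.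

What does swapping methyl for nitro do to the barrier? Does the change show up at the bond forming on that carbon, at the bond forming on the other end of the alkene, or at both? And where does the step end?

On energies, the level is ωB97M-V/def2-TZVP//B3LYP-D3(BJ)/def2-SVP in the gas phase and the energies are given in electronic energy, unless something else is named; a barrier is counted from the separated molecules. In the calculation, from the methyl member to the nitro member the barrier in electronic energy above the separated molecules at ωB97M-V/def2-TZVP//B3LYP-D3(BJ)/def2-SVP in the gas phase goes down by 8.9 kcal/mol, from 13.3 kcal/mol to 4.4 kcal/mol.

Now the two transition states. For how far a bond has come, by bond order is meant the Wiberg bond order in the IAO basis, at B3LYP-D3(BJ)/def2-SVP. The bond to ask about now is C5-C4, the one forming on the carbon that carries the group. Here the calculation finds that the share of its change in bond order that C5-C4 has made at the transition state of the methyl member, 34%, is larger than that at the transition state of the nitro member, 19%.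

Then comes the other new bond, N7-C3, at the methylene end of the alkene. In the optimised structures, the share of its change in bond order that N7-C3 has made at the transition state of the nitro member, 34%, is larger than that at the transition state of the methyl member, 28%.

Setting the two forming bonds side by side, the mean share of their change in bond order that the two forming bonds have made at the transition state of the methyl member, 31%, and that at the transition state of the nitro member, 26%, are about the same. Where along the path do these structures stand? Computed, the transition state is early in both members. How evenly do the two bonds change? The synchronicity at the transition state of the methyl member, 0.91, is larger than that at the transition state of the nitro member, 0.73.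

And where does the step end? Counted through to the ring product, the reaction energy in electronic energy between the separate, relaxed molecules of the two sides at ωB97M-V/def2-TZVP//B3LYP-D3(BJ)/def2-SVP in the gas phase for the methyl member, -49.0 kcal/mol, and that for the nitro member, -49.1 kcal/mol, are about the same.

A second reading of the two barriers is on hand: the barrier in electronic energy above the separated molecules at B3LYP-D3(BJ)/def2-SVP in the gas phase for the methyl member, 7.8 kcal/mol, is higher than that for the nitro member, -1.3 kcal/mol.

Does the share of C5-C4 go along with the barrier in this pair?

In this pair the lower barrier in electronic energy above the separated molecules at ωB97M-V/def2-TZVP//B3LYP-D3(BJ)/def2-SVP in the gas phase goes with the smaller share of its change in bond order that C5-C4 has made at the transition state.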